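Exam question: trace the reaction `FC(F)C[C:8](CC(F)F)=[O+:6][O-:4].[NH3:9]>>FC(F)C[C:8](CC(F)F)([O:6][OH:4])[NH2:9]` along its path, from the reactant end to the product end, and state how the bonds change on the way.

The answer starts from the two separate species at the reactant end. The first species, `FC(F)C[C:8](CC(F)F)=[O+:6][O-:4]`, has its central carbon C8 joined to two identical chains, each a methylene group that carries a difluoromethyl group. C8 is also joined by a double bond to O6, which bears a formal positive charge, and O6 is joined by a single bond to O4, which bears a formal negative charge. The second species, `[NH3:9]`, has the nitrogen N9 with three hydrogens, and one of them is H9. The species at the product end, `FC(F)C[C:8](CC(F)F)([O:6][OH:4])[NH2:9]`, has C8 with four single bonds: to the same two chains, to N9 and to O6. O6 stays joined to O4, O4 now carries the former H9, and N9 keeps two hydrogens. As drawn, from left to right, this step is an addition of an N-H bond across a carbonyl oxide. Two bonds form, C8-N9 and O4-H9, and one breaks, N9-H9. The C8-O6 bond drops to a single bond. Open are three matters: how high the barrier is, where the transition state lies, and whether the bonds change together or one after the other.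

The setting, unless another is named: electronic energy, B3LYP-D3(BJ)/def2-SVP, the gas phase, with a barrier measured from the complex of the two partners. The bond orders are of Wiberg's kind, in the IAO basis.

Look at the three bonds C8-N9, O4-H9 and N9-H9: at 24% of the stretch of the path in which the bonds change, the electronic energy at B3LYP-D3(BJ)/def2-SVP in the gas phase is 1.6 kcal/mol above the complex of the two partners, with C8-N9 at 2.12 Å (bond order 0.31), O4-H9 at 2.07 Å (0.06), N9-H9 at 1.03 Å (0.86). How high is the barrier? The calculation gives a barrier of 1.6 kcal/mol at B3LYP-D3(BJ)/def2-SVP in the gas phase, in electronic energy, above the complex of the two partners. Beside it stands a barrier of 2.8 kcal/mol at ωB97M-V/def2-TZVP//B3LYP-D3(BJ)/def2-SVP in the gas phase, in electronic energy, above the complex of the two partners. Where does the transition state lie? 26% of the stretch of the path in which the bonds change lies before the transition state. How far have the three bonds come there? The three forming and breaking bonds have made 14% of their change in bond order at the transition state, on average: by that measure (under 40% early, over 60% late) it is early; where it lies on the way, in per cent of the stretch, is another measure.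

Do the bonds change together or one after the other? Along the path C8-N9 changes before O4-H9, and along the path C8-N9 changes before N9-H9. Along the path O4-H9 and N9-H9 change together. The path runs in one stage. At which point of the stretch does each bond reach half of its change? C8-N9 reaches half of its change at 48% of the stretch of the path in which the bonds change. O4-H9 reaches half of its change at 77% of that stretch, and N9-H9 reaches half of its change at 77% of that stretch.

Now look again at C8-N9, O4-H9 and N9-H9: at 99% of the stretch of the path in which the bonds change, the electronic energy at B3LYP-D3(BJ)/def2-SVP in the gas phase is 33.6 kcal/mol below the complex of the two partners, with C8-N9 at 1.47 Å (bond order 1.00), O4-H9 at 0.99 Å (0.74), N9-H9 at 1.77 Å (0.13). At 99% of that stretch the path is not yet at its end: the energy there lies 2.5 kcal/mol above the minimum at the product end of the path. The step comes with a -36.1 kcal/mol reaction energy at B3LYP-D3(BJ)/def2-SVP in the gas phase, in electronic energy, between the minima at the two ends of the path.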